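The ring in which the bonds change holds five atoms, and the reaction `C[N-:2][N+:1]#[C:6]c1c(F)c(F)c(F)c(F)c1F.FC(F)(F)[N:7]=[CH2:5]>>C[N:2]1[N:1]=[C:6](c2c(F)c(F)c(F)c(F)c2F)[N:7](C(F)(F)F)[CH2:5]1` labels them: C6, N1 and N2 belong to one molecule, N7 and C5 to the other. C6 is triple-bonded to N1, N1 is joined to N2, and N2 carries a methyl group. N7 is double-bonded to C5 and carries a trifluoromethyl group. Two bonds form, C6-N7 and N2-C5, and the product is a five-membered ring with C6 double-bonded to N1. N7-C5 drops to a single bond.

The one change concerns the group on C6: the pentafluorophenyl group of `C[N-:2][N+:1]#[C:6]c1c(F)c(F)c(F)c(F)c1F` gives way to the 3-(trifluoromethyl)phenyl group of `C[N-:2][N+:1]#[C:6]c1cccc(C(F)(F)F)c1`, while the partner `[CH2:5]=[N:7]C(F)(F)F` stays as it is. The exchanged group sits directly on C6, an atom that gains a bond in this step. N2 and C5 are each one atom removed from C6.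

What does this exchange do to the barrier? How far has C6-N7, the new bond at the substituted atom, come in each transition state? What of N2-C5, and of the charges on the four atoms that enter the new bonds? Where does the step end?

Here the level is ωB97M-V/def2-TZVP//B3LYP-D3(BJ)/def2-SVP in the gas phase, energies are told in electronic energy and a barrier is measured from the complex of the two partners, save where something else is named. In the calculation, going from the pentafluorophenyl member to the 3-(trifluoromethyl)phenyl member lowers the barrier in electronic energy above the complex of the two partners at ωB97M-V/def2-TZVP//B3LYP-D3(BJ)/def2-SVP in the gas phase by 2.1 kcal/mol, from 5.5 kcal/mol to 3.4 kcal/mol.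

The transition states come next, with C6-N7 as the bond to look at on the substituted atom, then N2-C5. For these two forming bonds and their atoms, the bond orders are of Wiberg's kind, in the IAO basis and the charges are IAO charges, at B3LYP-D3(BJ)/def2-SVP. As for the place on the path, the transition state is early in both members. Setting the two saddle points side by side, the two members are about the same in the mean share of their change in bond order that the two forming bonds have made, the charge on C6, the charge on N2, the charge on N7, the charge on C5 and the synchronicity, all at the transition state.

The step ends in the drawn rings, `CN1CN(C(F)(F)F)C(c2c(F)c(F)c(F)c(F)c2F)=N1` for the one member and `CN1CN(C(F)(F)F)C(c2cccc(C(F)(F)F)c2)=N1` for the other. For these two ends, the calculation finds that the reaction energy in electronic energy between the minima at the two ends of the path at ωB97M-V/def2-TZVP//B3LYP-D3(BJ)/def2-SVP in the gas phase for the pentafluorophenyl member, -59.0 kcal/mol, and that for the 3-(trifluoromethyl)phenyl member, -58.7 kcal/mol, are about the same.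

And with the energies taken from the method that supplied the geometries? The two members show a barrier for the pentafluorophenyl member of 5.3 kcal/mol in electronic energy above the complex of the two partners at B3LYP-D3(BJ)/def2-SVP in the gas phase and a barrier for the 3-(trifluoromethyl)phenyl member of 3.2 kcal/mol in electronic energy above the complex of the two partners at B3LYP-D3(BJ)/def2-SVP in the gas phase.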